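Exam question: given `C[C:4](O)=[O:3].C/[CH:2]=[CH:1]/N>>C[C:4]1(O)[O:3][CH:1](N)[CH:2]1C`, what is the barrier of this step in two kinds of calculation, where does it stand among steps of its kind, and what is to be allowed for on a next one? Sorted by what happens to the bonds, this step stands with steps that start from two molecules, from a public data set, recomputed alike, in which likewise a carbon-carbon bond forms, a carbon-oxygen bond forms, a carbon-carbon double bond becomes a single bond and a carbon-oxygen double bond becomes a single bond. Of a structure only the changing bonds, and which of them have an atom in common, decide on membership; 10 non-hydrogen atoms is the largest member's size. The bonds to be made are C4-C2 and O3-C1, and in the same step C1-C2 drops to a single bond and C4-O3 drops to a single bond. One molecule is acetic acid. Its carboxyl carbon C4 bears a methyl group and a hydroxyl group beside the carbonyl oxygen O3. The other molecule is an enamine with a chain of three carbons. Its alkene carbon C1 bears the amino group and one hydrogen, its alkene carbon C2 bears a methyl group and one hydrogen, and the amino and methyl groups stand trans across C1-C2 as drawn. The carbonyl carbon therefore bonds to the methyl-bearing alkene carbon, and the carbonyl oxygen bonds to the amino-bearing one. New in the product is a four-membered ring that runs C4, O3, C1, C2. In it, C4 is a ring carbon bearing hydroxyl and methyl, O3 is the ring oxygen, C1 holds the amino group beside that oxygen, and C2 holds its methyl group beside C4. Both barriers are electronic energies in the gas phase, counted from the separated molecules, on geometries from B3LYP-D3(BJ)/def2-SVP. This step's barrier is 40.1 kcal/mol at M06-2X/def2-TZVP and 38.9 kcal/mol at ωB97M-V/def2-TZVP: it moves by -1.2 kcal/mol. The class's own record, 193 steps computed alike: a median move of -1.5 kcal/mol, eight of ten from -2.3 kcal/mol to -0.9 kcal/mol: this step lies inside that span. For a next step computed alike expect the barrier at ωB97M-V/def2-TZVP within 0.8 kcal/mol of its barrier at M06-2X/def2-TZVP plus the class's median: of the steps counted, eight of ten or more bear that out. Taken as it is, this step's barrier at M06-2X/def2-TZVP misses the one at ωB97M-V/def2-TZVP by 1.2 kcal/mol; the sum with the median, 38.6 kcal/mol, is 0.3 kcal/mol off, within the allowance. This step is one of the 193 steps counted.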